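Student: How close can somebody come to the saddle point of this ring opening who has only the drawn structures to go on?

The forecaster could see the reactant `C[C:8]1(C)[C:5](=O)[O:9][C@:3]1(C)O`, the two products `C[C:8](C)=[C:3](C)O` and `O=[C:5]=[O:9]`, the list of bonds that change, the method and the medium. It could see no energy, no optimised length and no bond order. Let us read the same drawing. The reactant holds a ring of four atoms: C8, C5, O9 and C3. C8 carries two methyl groups, C5 carries the carbonyl oxygen, O9 is the ring oxygen, and C3 carries a methyl and a hydroxyl group. In this step C8-C5 breaks and C3-O9 breaks. C3-C8 rises to a double bond, and C5-O9 rises to a double bond. One fragment leaves as carbon dioxide and the other as an alkene that bears the hydroxyl group.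

From there the forecaster reasoned as follows. It expected both ring bonds to give way in a single event, though unevenly. The forecaster judged the carbon-oxygen bond to be the weaker and more polar of the two. It reasoned that cutting this bond would place positive character on C3, where the hydroxyl and methyl groups should steady it. The matching negative character was expected to spread over C5 and its two oxygens. So the forecaster pictured C3-O9 stretched well past a single bond at the saddle point, and it pictured C8-C5 as only partly broken. For the barrier, the forecaster argued that the hydroxyl group should bring down a climb that would otherwise be quite high. With one bond advanced and the other only starting, the forecaster concluded that the transition state would be central.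

Now to what the calculation has to say, beginning with the geometry. The reacting atoms form a ring of four atoms at the saddle point. In the starting minimum the optimised structure has C3-O9 at 1.48 Å at the reactant end of the path and C8-C5 at 1.53 Å. Take the carbon-oxygen bond at the top of the path: the optimised saddle point has C3-O9 at 2.26 Å at the transition state. The forecast of 2.20 Å for C3-O9 was 0.06 Å too short, which counts as a hit. The carbon-carbon bond is the other one to look at, and there the same structure shows C8-C5 at 1.71 Å. On this distance, the forecast of 1.95 Å for C8-C5 was 0.24 Å too long.

Lengths tell only part of how far a bond has come, and bond orders tell the rest. A word on definitions: the charges are IAO charges and the bond orders are of Wiberg's kind, in the IAO basis, at B3LYP-D3(BJ)/def2-SVP. By that count, C3-O9 has covered 86% of the way to its product bond order at the transition state, while C8-C5 has covered 30% of the way to its product bond order. The partner bonds at that point are C3-C8 with a bond order of 1.12 and C5-O9 with a bond order of 1.48. Over both cleavages, on average the two breaking bonds stand at 58% of their change in bond order. As to where the saddle point lies along the path, the blind forecast that the transition state would be central holds: the saddle point is central.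

What remains is the height of the climb, and that needs a convention: barriers are counted from the minimum at the reactant end of the path; unless something else is named they are given in electronic energy, in the gas phase, at ωB97M-V/def2-TZVP//B3LYP-D3(BJ)/def2-SVP. The whole step ends with a -5.8 kcal/mol reaction energy in electronic energy between the minima at the two ends of the path at ωB97M-V/def2-TZVP//B3LYP-D3(BJ)/def2-SVP in the gas phase. For the climb itself the calculation gives a barrier in electronic energy above the minimum at the reactant end of the path at ωB97M-V/def2-TZVP//B3LYP-D3(BJ)/def2-SVP in the gas phase that comes to 30.4 kcal/mol. The blind forecast of 33.0 kcal/mol for the barrier in electronic energy above the minimum at the reactant end of the path at ωB97M-V/def2-TZVP//B3LYP-D3(BJ)/def2-SVP in the gas phase was 2.6 kcal/mol too high.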